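What the forecaster could see was a pair of structures and the list of bonds that change; what it could not see was any number from the calculation. The step as drawn is `Clc1ccc([C:5]#[N+:1][S-:3])cc1.O=C[CH:7]=[CH2:2]>>O=C[C@H:7]1[S:3][N:1]=[C:5](c2ccc(Cl)cc2)[CH2:2]1`. As drawn, from left to right, this step is a 1,3-dipolar cycloaddition of a nitrile sulfide to an alkene. Partner A is `[S-:3][N+:1]#[C:5]c1ccc(Cl)cc1`, which bears N1, S3 and C5, and partner B is `[CH2:2]=[CH:7]C=O`, which bears C2 and C7.

As drawn, C5 carries the chlorinated benzene ring and is triple-bonded to N1, which bears a formal plus charge, while S3 at the end of the chain bears a formal minus charge. In partner B, C7 carries the aldehyde group and C2 is the methylene end of the double bond. C5-C2 and S3-C7 are the two new bonds, N1-C5 drops to a double bond, and C2-C7 drops to a single bond. The product holds a five-membered ring, with the aldehyde group on one ring carbon and the chlorinated benzene ring on another.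

The forecaster reasoned that the aldehyde group would drain electron density from C2 and that C5 would be the smaller, harder end of the dipole. The forecaster inferred that C5-C2 would be the shorter of the two contacts at the saddle point. The forecaster expected S3-C7 to stay long there because the large, diffuse orbitals of sulfur should overlap from a distance. The forecaster judged that the chlorinated ring would temper the dipole somewhat and that nitrile sulfides would react readily anyway; it inferred a figure for the barrier from that. The forecaster concluded that both forming bonds would still be stretched at the saddle point and that little pyramidalization would be needed yet, so the transition state should be early.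

For the height of the climb, what follows is free energy (harmonic, 1 M) at ωB97M-V/def2-TZVP on geometries from B3LYP-D3(BJ)/def2-SVP in the gas phase wherever nothing else is named, with each barrier counted from the complex of the two partners. In the calculation, the barrier in free energy (harmonic, 1 M) above the complex of the two partners in the gas phase, always with the saddle point and the minima on both sides as optimised at B3LYP-D3(BJ)/def2-SVP, comes to 11.5 kcal/mol at B3LYP-D3(BJ)/def2-SVP, 15.3 kcal/mol at M06-2X/def2-TZVP, 10.4 kcal/mol at PBE0-D3(BJ)/def2-SVP, 14.5 kcal/mol at ωB97X-D/def2-TZVP and 14.2 kcal/mol at ωB97M-V/def2-TZVP. The blind forecast of 14.0 kcal/mol for the barrier in free energy (harmonic, 1 M) above the complex of the two partners at ωB97M-V/def2-TZVP//B3LYP-D3(BJ)/def2-SVP in the gas phase lies 0.2 kcal/mol under the calculated value and counts as a hit. The path runs in one stage. That path carries a reaction energy of -39.4 kcal/mol in free energy (harmonic, 1 M) between the minima at the two ends of the path at ωB97M-V/def2-TZVP//B3LYP-D3(BJ)/def2-SVP in the gas phase.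

On the cost of reshaping the partners, the electronic distortion energy of partner B at B3LYP-D3(BJ)/def2-SVP in the gas phase, 4.1 kcal/mol, is smaller than that of partner A, 11.2 kcal/mol. Against that cost stands an electronic interaction energy of -15.0 kcal/mol between the two distorted partners at the transition state at B3LYP-D3(BJ)/def2-SVP in the gas phase. On the frontier orbitals, the gap from the HOMO of partner A to the LUMO of partner B at B3LYP-D3(BJ)/def2-SVP, 3.8 eV, is smaller than the gap from the HOMO of partner B to the LUMO of partner A at B3LYP-D3(BJ)/def2-SVP, 5.0 eV.

The optimised structure has C5-C2 at 2.26 Å at the transition state. The forecast of 2.20 Å for C5-C2 is 0.06 Å shorter than the calculated value and counts as a hit. On the sulfur side the structure has S3-C7 at 2.83 Å. The forecast of 2.60 Å for S3-C7 is 0.23 Å shorter than the calculated value. The finished ring has C5-C2 at 1.52 Å at the product end of the path and S3-C7 at 1.87 Å.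

For the electrons, the charges are IAO charges and the bond orders are of Wiberg's kind, in the IAO basis, at B3LYP-D3(BJ)/def2-SVP. Partner A has given up 0.10 e of charge at the transition state, and partner B has taken up 0.10 e of charge at the transition state. The saddle point has C5-C2 with a bond order of 0.27 at the transition state and S3-C7 with a bond order of 0.18. C5-C2 has made 27% of its change in bond order, and S3-C7 has made 19% of its change in bond order. The two forming bonds have made 23% of their change in bond order on average. As to the look of the saddle point, the blind forecast that the transition state would be early holds: this is an early transition state.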